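Bonds to make in `COC(=O)[C:6]#[N+:3][N-:7]C.c1coc([CH:9]=[O:5])n1>>COC(=O)[C:6]1=[N:3][N:7](C)[C@H:9](c2ncco2)[O:5]1`: C6-O5 and N7-C9. The step drawn here, read from left to right, is a 1,3-dipolar cycloaddition of a nitrile imine to a carbonyl group.

Start with the left-hand molecule, the nitrile imine. Its chain runs from the carbonyl carbon of the methyl ester group to C6, then N3, then N7. C6 has two neighbours: that ester carbon on one side and N3 on the other, joined to N3 by a triple bond. N3 carries the formal positive charge and also has two neighbours, C6 and N7. N7 carries the formal negative charge and bears a methyl group. The ends of this three-atom unit, C6 and N7, are the atoms that take on new partners; N3 in the middle gains none.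

The second molecule is an aldehyde. Its carbonyl carbon C9 carries one hydrogen, the double bond to O5, and an oxazole ring, attached at the ring carbon that lies between the ring oxygen and the ring nitrogen. No bond of that ring changes, and the same goes for the ester group.

O5 pairs with C6 and C9 pairs with N7. In the same step C6-N3 drops to a double bond and O5-C9 drops to a single bond. New in the product is a five-membered ring of C6, N3, N7, C9 and O5, with no formal charges left. C6 now bears the ester group, O5 and the double bond to N3, while C9 is a stereocentre bearing hydrogen, the oxazole ring, O5 and N7.

Gas phase, electronic energies, barriers from the separated molecules; the geometries come from B3LYP-D3(BJ)/def2-SVP. From B3LYP/def2-SVP to B3LYP-D3(BJ)/def2-SVP this step's barrier goes from 8.3 kcal/mol to 2.2 kcal/mol: by -6.1 kcal/mol. Its class, 35 steps computed alike, has a median of -6.5 kcal/mol for that change, with eight of ten from -8.2 kcal/mol to -4.3 kcal/mol: this step lies inside that span. In eight of ten or more of these steps the class's median, added to the barrier at B3LYP/def2-SVP, gave the barrier at B3LYP-D3(BJ)/def2-SVP to within 2.2 kcal/mol: on a next step of the class computed alike allow for that much. For this step the sum is 1.8 kcal/mol and the barrier at B3LYP-D3(BJ)/def2-SVP 2.2 kcal/mol: 0.4 kcal/mol apart, within the allowance; with nothing added the two barriers lie 6.1 kcal/mol apart; this step is itself among the 35 steps counted.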